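The step to be read is `C[C@@H:8]([CH:7]=[CH2:4])[CH2:9][C:1](F)=[CH2:3]>>C/[CH:8]=[CH:7]/[CH2:4][CH2:3][C:1](F)=[CH2:9]`. One bond has to be made: C4-C3 forms. One bond has to be broken: C8-C9 breaks. Reading along the reactant, C3 is doubly bonded to C1, which carries the fluorine; C1 is joined to C9, C9 to C8, which carries the methyl group, and C8 to C7, which is doubly bonded to C4. The two ends of that chain, C3 and C4, are the atoms that become bonded. As drawn, C7-C8 and C9-C1 each rise to a double bond, while C4-C7 and C1-C3 each drop to a single bond. The step drawn here, read from left to right, is a Cope rearrangement.

The saddle point of this step and the minima on both sides were optimised at B3LYP-D3(BJ)/def2-SVP in the gas phase, and every other level below is a single point on those geometries. At that saddle point the reacting atoms form a ring of six atoms, lying roughly as in the boat form of cyclohexane. What remains open is numerical. How high does the barrier stand at the level of the geometry? What does each of the other levels give for this one saddle point, and for the two ends of the step? And by how much does each of those barriers differ from the first?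

Every energy that comes next needs a stated reference. Throughout, unless something else is named, barriers are counted from the reactant at its lowest located minimum and given in electronic energy, in the gas phase, at B3LYP-D3(BJ)/def2-SVP. The starting value for this discussion is a 37.7 kcal/mol barrier at B3LYP-D3(BJ)/def2-SVP in the gas phase, in electronic energy, above the reactant at its lowest located minimum. Now the single points, taken one at a time. The first of them yields a 40.1 kcal/mol barrier at B3LYP/6-31G(d)//B3LYP-D3(BJ)/def2-SVP in the gas phase, in electronic energy, above the reactant at its lowest located minimum. A change of basis set brings in a 40.3 kcal/mol barrier at B3LYP/def2-SVP//B3LYP-D3(BJ)/def2-SVP in the gas phase, in electronic energy, above the reactant at its lowest located minimum. With a different functional the calculation has a 40.1 kcal/mol barrier at PBE0-D3(BJ)/def2-SVP//B3LYP-D3(BJ)/def2-SVP in the gas phase, in electronic energy, above the reactant at its lowest located minimum. A further functional gives a 45.2 kcal/mol barrier at ωB97X-D/def2-SVP//B3LYP-D3(BJ)/def2-SVP in the gas phase, in electronic energy, above the reactant at its lowest located minimum. The series ends with a 44.3 kcal/mol barrier at ωB97M-V/def2-TZVP//B3LYP-D3(BJ)/def2-SVP in the gas phase, in electronic energy, above the reactant at its lowest located minimum.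

Now the two ends of the step, with the levels in the same order. The series opens with a reaction energy of -2.2 kcal/mol at B3LYP-D3(BJ)/def2-SVP in the gas phase, in electronic energy, between the reactant and the product, each at its lowest located minimum. The first single point gives a reaction energy of -3.2 kcal/mol at B3LYP/6-31G(d)//B3LYP-D3(BJ)/def2-SVP in the gas phase, in electronic energy, between the reactant and the product, each at its lowest located minimum. Next stands a reaction energy of -3.1 kcal/mol at B3LYP/def2-SVP//B3LYP-D3(BJ)/def2-SVP in the gas phase, in electronic energy, between the reactant and the product, each at its lowest located minimum. The third single point comes out with a reaction energy of -2.5 kcal/mol at PBE0-D3(BJ)/def2-SVP//B3LYP-D3(BJ)/def2-SVP in the gas phase, in electronic energy, between the reactant and the product, each at its lowest located minimum. Then come a reaction energy of -2.1 kcal/mol at ωB97X-D/def2-SVP//B3LYP-D3(BJ)/def2-SVP in the gas phase, in electronic energy, between the reactant and the product, each at its lowest located minimum and, ending the series, a reaction energy of -1.4 kcal/mol at ωB97M-V/def2-TZVP//B3LYP-D3(BJ)/def2-SVP in the gas phase, in electronic energy, between the reactant and the product, each at its lowest located minimum.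

The barriers can now be set against the one at the level of the geometry, each in turn, in the order used so far. The comparison asks for the sign and size of each gap, for this one saddle point and nothing beyond it. For the first single point, in electronic energy in the gas phase, the change from B3LYP-D3(BJ)/def2-SVP to B3LYP/6-31G(d)//B3LYP-D3(BJ)/def2-SVP raises the barrier, counted from the reactant at its lowest located minimum, by 2.4 kcal/mol. For the second, in electronic energy in the gas phase, the change from B3LYP-D3(BJ)/def2-SVP to B3LYP/def2-SVP//B3LYP-D3(BJ)/def2-SVP raises the barrier, counted from the reactant at its lowest located minimum, by 2.6 kcal/mol. For the third, in electronic energy in the gas phase, the change from B3LYP-D3(BJ)/def2-SVP to PBE0-D3(BJ)/def2-SVP//B3LYP-D3(BJ)/def2-SVP raises the barrier, counted from the reactant at its lowest located minimum, by 2.4 kcal/mol. Taking the fourth, in electronic energy in the gas phase, the change from B3LYP-D3(BJ)/def2-SVP to ωB97X-D/def2-SVP//B3LYP-D3(BJ)/def2-SVP raises the barrier, counted from the reactant at its lowest located minimum, by 7.5 kcal/mol. Taking the fifth and final one, in electronic energy in the gas phase, the change from B3LYP-D3(BJ)/def2-SVP to ωB97M-V/def2-TZVP//B3LYP-D3(BJ)/def2-SVP raises the barrier, counted from the reactant at its lowest located minimum, by 6.6 kcal/mol.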